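`C/[N:2]=[C:9](/C)[N:5]=[C:6]=O`

A: The bonds change among four atoms, N2, C9, N5 and C6, and at the saddle point these reacting atoms form a ring of four. The starting chain is `C/[N:2]=[C:9](/C)[N:5]=[C:6]=O`.
B: Read the connections for me.
A: N2 is double-bonded to C9. C9 carries a methyl group and is singly bonded to N5. N5 is double-bonded to C6, the carbon of the isocyanate end, which also holds the oxygen.
B: And the other side of the step?
A: It is `C[N:2]1[N:5]2[C:6](=O)[C@:9]21C`. C9-C6 forms and N5-N2 forms. C9-N2 drops to a single bond, and N5-C6 drops to a single bond. The bond between C9 and N5 stays, so the drawn product has two three-membered rings that share it.
B: Two rings closed in the same step. How high is the saddle point above the chain? And how much does that number move when the functional and the basis set are changed?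
A: A convention for the energies comes in here: unless something else is named, an energy here is an electronic energy at B3LYP-D3(BJ)/def2-SVP in the gas phase, and a barrier is counted from the minimum at the reactant end of the path. The geometries were optimised with that method, and for the climb the calculation gives a barrier of 99.4 kcal/mol in electronic energy above the minimum at the reactant end of the path at B3LYP-D3(BJ)/def2-SVP in the gas phase.
B: What of the energy between the two ends?
A: There the calculation gives a reaction energy of 83.7 kcal/mol in electronic energy between the minima at the two ends of the path at B3LYP-D3(BJ)/def2-SVP in the gas phase.
B: Now take the other functionals one after another.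
A: For the one from the Minnesota family the calculation gives a barrier of 96.4 kcal/mol in electronic energy above the minimum at the reactant end of the path at M06-2X/def2-TZVP//B3LYP-D3(BJ)/def2-SVP in the gas phase. Against the geometry's own method, going from B3LYP-D3(BJ)/def2-SVP to M06-2X/def2-TZVP//B3LYP-D3(BJ)/def2-SVP, in electronic energy in the gas phase, lowers the barrier, counted from the minimum at the reactant end of the path, by 3.0 kcal/mol.
B: Its reaction energy?
A: The calculation gives a reaction energy of 76.5 kcal/mol in electronic energy between the minima at the two ends of the path at M06-2X/def2-TZVP//B3LYP-D3(BJ)/def2-SVP in the gas phase.
B: And the range-separated functional?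
A: For the climb it gives a barrier of 94.0 kcal/mol in electronic energy above the minimum at the reactant end of the path at ωB97M-V/def2-TZVP//B3LYP-D3(BJ)/def2-SVP in the gas phase. As for the shift, going from B3LYP-D3(BJ)/def2-SVP to ωB97M-V/def2-TZVP//B3LYP-D3(BJ)/def2-SVP, in electronic energy in the gas phase, lowers the barrier, counted from the minimum at the reactant end of the path, by 5.4 kcal/mol.
B: The ends of the path?
A: The calculation gives a reaction energy of 76.0 kcal/mol in electronic energy between the minima at the two ends of the path at ωB97M-V/def2-TZVP//B3LYP-D3(BJ)/def2-SVP in the gas phase.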